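The bond work in `FC(F)(F)[C:9]1=[CH:8][C@@H:5](F)[O:6]1>>FC(F)(F)[C:9](/[CH:8]=[CH:5]/F)=[O:6]` amounts to breaking O6-C5 and reshuffling the bonds among atoms that are already joined. The step drawn here, read from left to right, is a four-electron ring opening of a 2H-oxete.

The starting material, `F[C@@H]1C=C(C(F)(F)F)O1`, is a four-membered ring of one oxygen and three carbons, with one carbon-carbon double bond inside the ring. The product, `O=C(/C=C/F)C(F)(F)F`, is an open chain: a ketone with an alkene attached to the carbonyl carbon. Nothing comes in and nothing leaves. The two are isomers, one molecule going to one molecule.

Walk round the ring by label, the way you would check a drawing before planning anything. C9 is an alkene carbon; it carries the trifluoromethyl group and is bonded to O6. C8 is its alkene partner and carries one hydrogen. C5 is the saturated ring carbon, bonded to both C8 and O6, and it carries one hydrogen and one fluorine. As drawn, C5 is a stereocentre. O6 is the ring oxygen and links C5 to C9. The fluorine therefore sits directly on one end of the bond that breaks, and the trifluoromethyl group sits on the carbon at the far side of O6, one atom away from that bond.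

Now do the bookkeeping on the drawn structures. With O6-C5 broken, the ring is open and O6 is attached to C9 alone. O6-C9 rises to a double bond, which is the ketone carbonyl of the product. C9-C8 drops to a single bond. C8-C5 rises to a double bond, which is the new alkene. Every pair of atoms bonded in the product is already bonded in the ring, and no bond forms between atoms that were apart. The substituents stay where they were: the trifluoromethyl group remains on C9, now the carbonyl carbon, and the fluorine remains on C5, now an alkene carbon that also keeps its hydrogen. C5 is no longer a stereocentre. The product is drawn as the trans alkene, with the fluorine and C9 on opposite sides of C8-C5.

At B3LYP-D3(BJ)/def2-SVP in the gas phase: electronic energies, counted from the minimum at the reactant end of the path; a bond's progress is the share made of its change in Wiberg bond order between the path's two ends. This step's barrier is 17.7 kcal/mol and its reaction energy -27.3 kcal/mol. At the saddle point O6-C5 measures 1.95 Å (bond order 0.49). At the saddle point the breaking bond has come 49% of its way; its class, 237 steps computed alike, has a median of 49%, with eight of ten from 45% to 58%: this step lies inside that span. These steps split at their median reaction energy, -27.4 kcal/mol: the more downhill half has its saddle points at a median of 48%, the other half at 51%: 3 points apart, the more downhill half the less far along, but step by step the tie is weak (a correlation of +0.34 between reaction energy and progress; under +0.50): in this class the two halves do not part clearly; this step is of the less downhill half. Three classes, computed alike and ordered by their median reaction energies, each with that median and, behind it, the median of how far the bonds have come at its saddle points: 104 steps of the kind a 1,5-electrocyclisation of a C-vinyl azomethine ylide: -41.0 kcal/mol, 31%; this step's own class, 237 steps: -27.4 kcal/mol, 49%; 60 steps of the kind a four-centre elimination of a hydrogen halide: +14.1 kcal/mol, 50%. On a next step of this step's class allow for 9 points to either side of the class's median: eight of ten or more of its steps lie within that.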